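A: Begin at the reactant end of the path, with the anion `C[C:5](C)(c1ccc(Cl)cc1)[C:3](=[O:9])[N-:7][Cl:6]`. N7 is the anionic nitrogen, with two neighbours, C3 and Cl6. C3 carries the doubly bonded O9 and is joined to C5. C5 is a quaternary carbon with two methyl groups and a chlorophenyl ring. The chlorine on that ring is a different atom from Cl6.

B: Now draw the whole step.

A: It is drawn as `C[C:5](C)(c1ccc(Cl)cc1)[C:3](=[O:9])[N-:7][Cl:6]>>C[C:5](C)(c1ccc(Cl)cc1)[N:7]=[C:3]=[O:9].[Cl-:6]`. The step drawn here, read from left to right, is a Hofmann rearrangement of an N-haloamide anion to an isocyanate and a halide ion.

B: Name the bonds that change.

A: C5-N7 forms, C5-C3 breaks and N7-Cl6 breaks. C3-N7 rises to a double bond. So C5 changes its partner from C3 to N7, and Cl6 ends up as the free ion. On the right of the arrow N7 stands between C5 and C3, and C3 keeps O9. The two methyl groups and the ring stay on C5 on both sides of the arrow, and the ring keeps its chlorine.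

B: That gives three labels to follow: C5-N7, C5-C3 and N7-Cl6. Two things stay open, the place of the transition state and the order of the changes. What do our numbers refer to?

A: The level is B3LYP-D3(BJ)/ma-def2-SVP (with p functions on hydrogen) in a conductor-like polarizable continuum model of water, the energies are given in electronic energy and a barrier is counted from the minimum at the reactant end of the path, unless something else is named; the geometries were optimised in that medium too. By bond order is meant the Wiberg bond order in the IAO basis, by charge the IAO charge.

B: Take N7-Cl6, the bond to the chlorine, with C5-C3 and C5-N7 beside it. Where do these three stand on the way up?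

A: At 24% of the stretch of the path in which the bonds change, the electronic energy at B3LYP-D3(BJ)/ma-def2-SVP (with p functions on hydrogen) in a conductor-like polarizable continuum model of water is 13.3 kcal/mol above the minimum at the reactant end of the path, with C5-N7 at 2.28 Å (bond order 0.15), C5-C3 at 1.78 Å (0.59), N7-Cl6 at 2.30 Å (0.48).

B: Where does the transition state lie?

A: 29% of the stretch of the path in which the bonds change lies before the transition state. At the transition state the three forming and breaking bonds stand, on average, at 41% of their change in bond order; under 40% counts as early and over 60% as late, so it is central; the per cent of the stretch measures something else, the place on the way.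

B: How high is it?

A: The calculation gives a barrier that comes to 13.8 kcal/mol above the minimum at the reactant end of the path, in electronic energy at B3LYP-D3(BJ)/ma-def2-SVP (with p functions on hydrogen) in a conductor-like polarizable continuum model of water. Beside it stands a barrier that comes to 22.6 kcal/mol above the minimum at the reactant end of the path, in electronic energy at ωB97M-V/def2-TZVP//B3LYP-D3(BJ)/ma-def2-SVP (with p functions on hydrogen) in a conductor-like polarizable continuum model of water.

B: Do N7-Cl6 and C5-N7 change together or one after the other?

A: Along the path C5-N7 lags behind N7-Cl6. N7-Cl6 reaches half of its change at 25% of the stretch of the path in which the bonds change, and C5-N7 reaches half of its change at 59% of that stretch.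

B: Back to the three labels. Where do C5-N7, C5-C3 and N7-Cl6 stand toward the close of the stretch?

A: At 99% of the stretch of the path in which the bonds change, the electronic energy at B3LYP-D3(BJ)/ma-def2-SVP (with p functions on hydrogen) in a conductor-like polarizable continuum model of water is 31.8 kcal/mol below the minimum at the reactant end of the path, with C5-N7 at 1.53 Å (bond order 0.84), C5-C3 at 2.24 Å (0.04), N7-Cl6 at 3.17 Å (0.01). From the point at 99% of that stretch the energy has 17.4 kcal/mol yet to fall to the minimum at the product end of the path. The step has a -49.2 kcal/mol reaction energy between the minima at the two ends of the path, in electronic energy at B3LYP-D3(BJ)/ma-def2-SVP (with p functions on hydrogen) in a conductor-like polarizable continuum model of water. On the same geometries the more reliable ωB97M-V/def2-TZVP gives this step a reaction energy of -41.6 kcal/mol.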